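In the reactant of `C[N:9]([CH3:3])[CH:5](C)[NH:4]N>>C/[N:9]=[CH:5]/C.N[NH:4][CH3:3]`, C5 carries one hydrogen, a methyl group and two nitrogen atoms, N4 and N9. N9 bears two methyl groups, of which C3 is the labelled one, and N4 bears one hydrogen and an amino group. The reactant, `C[CH:5]([NH:4]N)[N:9](C)[CH3:3]`, is a single open-chain molecule with no ring. No atom carries a formal charge in the drawn structures. The bonds that change in this step: a carbon-nitrogen bond forms, two carbon-nitrogen bonds break and a carbon-nitrogen single bond becomes a double bond; the members of its class, steps that start from one molecule, drawn from a public data set and recomputed here, share this pattern. In the steps of one class the same bonds change and the same ones share an atom; the members have at most 10 non-hydrogen atoms. The labelled methyl group C3 moves from N9 to N4: C3-N9 breaks and C3-N4 forms. C5-N4 breaks as well, and this cleavage parts the molecule into two fragments. At the saddle point, C3, N4, C5 and N9 form a ring of four atoms. One product, the imine `C/[CH:5]=[N:9]/C`, has a new double bond: C5-N9 rises to a double bond, with C5 bearing one hydrogen and a methyl group and N9 bearing one methyl group. The other product, methylhydrazine `[CH3:3][NH:4]N`, has N4 bearing the methyl group C3, one hydrogen and the amino group. Barriers from the minimum at the reactant end of the path, in electronic energy, in the gas phase, on geometries optimised at B3LYP-D3(BJ)/def2-SVP. This step's barrier is 84.1 kcal/mol at B3LYP/def2-SVP and 83.4 kcal/mol at B3LYP-D3(BJ)/def2-SVP: it moves by -0.7 kcal/mol. Over 162 steps of the class, computed alike, that change has a median of -0.7 kcal/mol; its middle eight tenths run from -1.6 kcal/mol to +0.2 kcal/mol: this step lies inside that span. The class moves by -0.7 kcal/mol in the median, by less than its allowance; on a single step the median may help or not; for a next step computed alike expect the barrier at B3LYP-D3(BJ)/def2-SVP within 0.9 kcal/mol of its barrier at B3LYP/def2-SVP plus the class's median: in the class itself that held for eight of ten or more of the steps. This step itself: 84.1 kcal/mol at B3LYP/def2-SVP against 83.4 kcal/mol at B3LYP-D3(BJ)/def2-SVP, 0.7 kcal/mol apart; with the median added 83.4 kcal/mol, 0.0 kcal/mol apart: within the allowance. This step is itself among the 162 steps counted.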